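Which bonds change, and between which named atoms, in the step `CC1(C)C[CH:6]([Se@@:7](C)=[O:2])[CH2:5]1>>C[Se:7][OH:2].CC1(C)C[CH:6]=[CH:5]1`?

As drawn, from left to right, this step is a selenoxide syn elimination.

C6, a carbon of the four-membered ring, carries Se7 and one hydrogen, and its ring neighbours are C5 and a methylene carbon. Se7 bears a methyl group and O2, drawn with a double bond. C5 carries two hydrogens, H5 among them, and is bonded to the ring carbon with the two methyl groups. H5 passes from C5 to O2: the H5-O2 bond forms and H5-C5 breaks. C6-Se7 breaks, and C5-C6 rises to a double bond. The selenium product has a methyl group on Se7 and a hydroxy group made of O2 and the former H5, with a single bond joining Se7 to O2. The hydrocarbon product is a cyclobutene whose two methyl groups stand on the ring carbon bonded to C5.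

A solvent model enters by single points alone, on the geometries optimised in the gas phase; as its zero a barrier has the reactant at its lowest located minimum; every barrier here is an electronic energy at B3LYP-D3(BJ)/def2-SVP. This step's barrier stands at 25.1 kcal/mol in a conductor-like polarizable continuum model of acetonitrile and at 24.6 kcal/mol in the SMD (solvation model based on density) continuum model of acetonitrile, a shift of -0.5 kcal/mol with the change of model. In the class as counted, 148 steps, eight of ten shifts lie from -0.7 kcal/mol to -0.1 kcal/mol, around a median of -0.4 kcal/mol; this step is one of the counted; it lies within that span. When a further step of the class is taken up, the barrier in the SMD model of acetonitrile is estimated as the one in the conductor-like model of acetonitrile less 0.4 kcal/mol, plus or minus 0.3 kcal/mol (so far does the span reach from its median); the margin tells how well the one model's barrier can stand in for the other's, nothing on either model's accuracy; the margin of this class is larger than half of its median shift (0.3 kcal/mol against 0.4 kcal/mol): in eight of ten counted steps the barrier shifts the same way, by -0.7 kcal/mol at one end and -0.1 kcal/mol at the other, so the class gives the direction and not the size. On the present step 25.1 kcal/mol less 0.4 kcal/mol comes out at 24.7 kcal/mol, and the calculation in the SMD model of acetonitrile has 24.6 kcal/mol, and that leaves 0.1 kcal/mol, inside the margin; without the 0.4 kcal/mol of the rule the gap is 0.5 kcal/mol. On the same geometries the more reliable ωB97M-V/def2-TZVP puts this step's gas-phase barrier 7.4 kcal/mol higher than B3LYP-D3(BJ)/def2-SVP does.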